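Of the six labelled carbons in the reaction `COC(OC)[C@H:7]([CH2:2][CH:5]=[CH2:6])[CH:3]=[CH2:1]>>COC(OC)/[CH:7]=[CH:3]\[CH2:1][CH2:6][CH:5]=[CH2:2]`, C7 alone carries a group other than hydrogen and the carbons of the reacting chain: a dimethoxymethyl group, whose central carbon holds two methoxy groups and one hydrogen.

The step drawn here, read from left to right, is a Cope rearrangement.

The reactant is an open chain with two carbon-carbon double bonds. C7 is its one stereocentre as drawn and holds four different substituents: a hydrogen, the dimethoxymethyl group, a vinyl group made of C3 and C1, and an allyl group that runs from C2 through C5 to C6. C1 and C6 are the methylene ends of the two double bonds, C3 and C5 are their inner carbons with one hydrogen each, and C2 is a methylene carbon between C7 and C5. Read along the chain, the atoms C1, C3, C7, C2, C5 and C6 make up the diene, and the two carbons C7 and C2 stand between its double bonds. The dimethoxymethyl group sits on one end of the single bond between C7 and C2, next to the vinyl group, and each of its two oxygens carries a methyl group.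

One bond forms and one breaks. C6-C1 forms and joins the two methylene ends. C2-C7 breaks and parts the allyl group from C7. In the same step, C5-C2 rises to a double bond and C7-C3 rises to a double bond, while C6-C5 drops to a single bond and C3-C1 drops to a single bond.

The product is again an open chain with two carbon-carbon double bonds. In it, C7 is a doubly bonded carbon that bears one hydrogen and the dimethoxymethyl group, and it is no stereocentre. C3 is its partner in that double bond. C1 and C6 are joined methylene carbons in the chain, and C2 is the methylene end of the double bond to C5.

Neither drawn molecule holds a ring. At the saddle point the reacting atoms form a ring of six atoms, in a boat shape. The path was followed from this saddle point down to the reactant and to the product.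

Energies are electronic, at B3LYP-D3(BJ)/def2-SVP in the gas phase, counted from the minimum at the reactant end of the path; how far a bond has come means the share made of its change in Wiberg bond order between the path's two ends.

40.8 kcal/mol up to the saddle point, +0.9 kcal/mol from end to end of the path.

The saddle point in numbers: C6-C1 2.25 Å (bond order 0.38) and C2-C7 2.25 Å (bond order 0.37).

The 509 steps of its class, computed alike, have a median of 49% for how far the two forming and breaking bonds have come at the saddle point, and eight of ten lie between 47% and 53%; here it is 50% on the mean: this step lies inside that span.

Halved at the median of their reaction energies, -2.0 kcal/mol, these steps show a median of 48% at the saddle points of the half with the lower reaction energies and of 50% in the other half: in this class the bonds have come less far at the saddle points of the steps with the lower reaction energies; this step is of the half with the higher reaction energies.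

Taken class by class, 87 classes computed alike: the classes' saddle points lie at a median of 27% in the third with the most downhill median reaction energies (-107.9 kcal/mol to -31.5 kcal/mol), 39% in the middle third, 51% in the third at the uphill end (-9.5 kcal/mol to +39.7 kcal/mol); this step's class, at -2.0 kcal/mol, belongs to the last third; for related steps textbooks know this direction, the more downhill the earlier the saddle point, as the Hammond postulate.

In this step's class the bonds have come within 4 points of the class's median in eight of ten or more of the steps: so much to allow for on a next step of the class; less far the lower that next step's reaction energy.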